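Let us put the step on the board: `C1CC1[C:1]([CH:4]=[CH2:8])=[CH2:7].C/[CH:3]=[CH:6]/[N+](=O)[O-]>>C[C@H:3]1[CH2:7][C:1](C2CC2)=[CH:4][CH2:8][C@@H:6]1[N+](=O)[O-]`. On the left we have a chain of four carbons running C7, C1, C4, C8, drawn with two double bonds, C1-C7 and C8-C4. A cyclopropyl group sits on C1, its neighbour C4 carries a hydrogen, and C7 and C8 are plain methylene ends. The partner is drawn with one double bond, C6-C3, a methyl group on C3, a nitro group on C6, and these two groups trans across it. Now we read across to the right side. C8-C6 forms. C7-C3 forms. C4-C1 rises to a double bond, and in the same step C8-C4 drops to a single bond, C1-C7 drops to a single bond and C6-C3 drops to a single bond. The product as drawn has a six-membered ring.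

The step drawn here, read from left to right, is a Diels-Alder reaction.

The saddle point on this path is endo, with the reacting atoms in a ring of six atoms. What is open? How high is the climb to that saddle point, from where do we count it, and does the number move when we change the level or the surroundings?

We need a convention to begin with: unless the sentence names something else, read every energy as electronic energy at ωB97M-V/def2-TZVP on geometries from B3LYP-D3(BJ)/def2-SVP in the gas phase and every barrier as measured from the separated molecules. The calculation gives the step a barrier of 15.7 kcal/mol above the separated molecules, in electronic energy at ωB97M-V/def2-TZVP//B3LYP-D3(BJ)/def2-SVP in the gas phase.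

The two partners also form a complex at the reactant end of the path, and that minimum is a starting point of its own. Counting from there, we arrive at a barrier of 19.4 kcal/mol above the complex of the two partners, in electronic energy at ωB97M-V/def2-TZVP//B3LYP-D3(BJ)/def2-SVP in the gas phase.

How far apart do the two zeros lie at the level of the geometry? Counted from the complex of the two partners the barrier in electronic energy at B3LYP-D3(BJ)/def2-SVP in the gas phase is 5.5 kcal/mol higher than counted from the separated molecules. One caution: in a basis of this size each partner borrows the other's basis functions once the two are close, which lowers the complex and the transition state by a few kcal/mol against the separated molecules (basis-set superposition).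

Now we hold the structures still and ask what each level says of this one saddle point. With the saddle point and the minima on both sides kept as optimised at B3LYP-D3(BJ)/def2-SVP, the barrier in electronic energy above the separated molecules in the gas phase comes to 8.0 kcal/mol at B3LYP-D3(BJ)/def2-SVP, 14.5 kcal/mol at M06-2X/def2-TZVP, 6.7 kcal/mol at PBE0-D3(BJ)/def2-SVP and 15.7 kcal/mol at ωB97M-V/def2-TZVP.

How large is each shift against the level of the geometry? With B3LYP-D3(BJ)/def2-SVP as the reference, M06-2X/def2-TZVP//B3LYP-D3(BJ)/def2-SVP gives a barrier, counted from the separated molecules, that is 6.5 kcal/mol higher, in electronic energy in the gas phase. With B3LYP-D3(BJ)/def2-SVP as the reference, PBE0-D3(BJ)/def2-SVP//B3LYP-D3(BJ)/def2-SVP gives a barrier, counted from the separated molecules, that is 1.3 kcal/mol lower, in electronic energy in the gas phase.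

Last, we place the molecules in a continuum, one solvent and then the other. For the first solvent, the barrier, counted from the separated molecules, moves by 0.2 kcal/mol on the way from the gas phase into a conductor-like polarizable continuum model of acetonitrile, at B3LYP-D3(BJ)/def2-SVP, in electronic energy: the two values count as about the same. With its second model, the barrier, counted from the separated molecules, moves by 0.3 kcal/mol on the way from the gas phase into the SMD (solvation model based on density) continuum model of acetonitrile, at B3LYP-D3(BJ)/def2-SVP, in electronic energy: the two values count as about the same. Turning to the other solvent, the barrier, counted from the separated molecules, moves by 0.0 kcal/mol on the way from the gas phase into a conductor-like polarizable continuum model of toluene, at B3LYP-D3(BJ)/def2-SVP, in electronic energy: the two values count as about the same. With its second model, the barrier, counted from the separated molecules, moves by 0.5 kcal/mol on the way from the gas phase into the SMD (solvation model based on density) continuum model of toluene, at B3LYP-D3(BJ)/def2-SVP, in electronic energy: the two values count as about the same.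

Where does the step lead once the ring has closed? The path has a reaction energy that comes to -41.2 kcal/mol between the minima at the two ends of the path, in electronic energy at ωB97M-V/def2-TZVP//B3LYP-D3(BJ)/def2-SVP in the gas phase. The geometry's level gives a reaction energy that comes to -38.8 kcal/mol between the minima at the two ends of the path, in electronic energy at B3LYP-D3(BJ)/def2-SVP in the gas phase.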